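What happens to this four-membered ring with an oxygen in it when it opens, and how high is the climb?

Good question. Let us start with the drawing, because everything we can say begins there. Here is the step: `CC(C)O[C@:1]1(C)[CH:6]=[CH:3][O:9]1>>CC(C)O/[C:1](C)=[CH:6]/[CH:3]=[O:9]`.

Look at the left-hand side. The reactant holds a four-membered ring. Going round it, we meet C1, C6, C3 and O9. C1 is the busy atom: it carries a methyl group and an isopropoxy group, and inside the ring it is bonded to O9 and to C6. That makes four different neighbours, and the drawing marks C1 as a stereocentre. C6 and C3 each carry one hydrogen and share the double bond of the ring. O9 is bonded to C3 and to C1.

Now the right-hand side. The ring is gone, and an open chain runs from C1 through C6 and C3 to O9. The methyl and isopropoxy groups stay on C1, and C3 is now the carbon of an aldehyde group.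

Compare the two sides bond by bond. O9-C1 breaks. O9-C3 rises to a double bond. C6-C1 rises to a double bond. C3-C6 drops to a single bond. So one bond is lost outright, three others change their order, and all four belong to the ring.

As drawn, from left to right, this step is a four-electron ring opening of a 2H-oxete.

The drawing tells us which bonds change, and it leaves these matters open. In how many stages does the path run? Where on it does the transition state lie? How high is the barrier, and what energy separates the two ends?

Two conventions come in here. Unless something else is named, an energy here is an electronic energy at B3LYP-D3(BJ)/def2-SVP in the gas phase, and a barrier is counted from the minimum at the reactant end of the path. Also, by bond order is meant the Wiberg bond order in the IAO basis.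

Take the stages now. The path runs in one stage.

Let us walk along that path, keeping an eye on O9-C1, the bond that breaks. 28% into the stretch of the path in which the bonds change, the electronic energy at B3LYP-D3(BJ)/def2-SVP in the gas phase stands at 5.7 kcal/mol above the minimum at the reactant end of the path; O9-C1 is 1.82 Å long (bond order 0.58).

Where is the crest of the climb? The transition state lies at 63% of the stretch of the path in which the bonds change, and judged by how far the bond changes have come, the transition state is late.

And how high does that crest stand? The step has to cross an 8.6 kcal/mol barrier in electronic energy above the minimum at the reactant end of the path at B3LYP-D3(BJ)/def2-SVP in the gas phase. Beside it stands a 12.0 kcal/mol barrier in electronic energy above the minimum at the reactant end of the path at ωB97M-V/def2-TZVP//B3LYP-D3(BJ)/def2-SVP in the gas phase.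

Now cross to the far side of the crest and return to the same bond, O9-C1. 74% into the stretch of the path in which the bonds change, the electronic energy at B3LYP-D3(BJ)/def2-SVP in the gas phase stands at 8.2 kcal/mol above the minimum at the reactant end of the path; O9-C1 is 2.19 Å long (bond order 0.25).

At 74% of that stretch the path is not yet at its end: the energy there lies 38.7 kcal/mol above the minimum at the product end of the path. The step as a whole has a reaction energy of -30.5 kcal/mol in electronic energy between the minima at the two ends of the path at B3LYP-D3(BJ)/def2-SVP in the gas phase.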